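Two bonds are at stake in `C[B:9](C)[CH2:2]/[CH:6]=[CH:5]/c1cccc([N+](=O)[O-])c1>>C[B:9](C)[C@@H:5](c1cccc([N+](=O)[O-])c1)[CH:6]=[CH2:2]`: B9-C5 forms and B9-C2 breaks. Boron sits on the methylene end C2 and has to arrive on C5, the carbon that bears the nitrophenyl ring, while keeping its two methyl groups. In the drawing, C2-C6 rises to a double bond and C6-C5 drops to a single bond. The step drawn here, read from left to right, is a 1,3-borotropic shift of an allylboron compound.

A careful reader asks first where any number comes from. The saddle point and the minima on both sides were optimised at B3LYP-D3(BJ)/def2-SVP, and every other level here is a single point on those geometries. Two questions stand open. How high is the barrier for this step? And how far does that number differ from level to level?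

Barriers are counted from the minimum at the reactant end of the path; unless something else is named they are given in electronic energy, in the gas phase, at B3LYP-D3(BJ)/def2-SVP. The climb from the reactant comes out as a 15.9 kcal/mol barrier in electronic energy above the minimum at the reactant end of the path at B3LYP-D3(BJ)/def2-SVP in the gas phase. Does this number depend on the basis set? With the basis set changed, the calculation on the same geometries gives a 17.4 kcal/mol barrier in electronic energy above the minimum at the reactant end of the path at B3LYP-D3(BJ)/def2-TZVP//B3LYP-D3(BJ)/def2-SVP in the gas phase. What does a second functional on that basis set give? Next comes a 14.0 kcal/mol barrier in electronic energy above the minimum at the reactant end of the path at ωB97X-D/def2-TZVP//B3LYP-D3(BJ)/def2-SVP in the gas phase.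

Now the other end of the path. How do the two minima stand against each other? The optimised structures yield a reaction energy in electronic energy between the minima at the two ends of the path at B3LYP-D3(BJ)/def2-SVP in the gas phase that comes to 5.6 kcal/mol. The other basis set, on the same geometries, brings a reaction energy in electronic energy between the minima at the two ends of the path at B3LYP-D3(BJ)/def2-TZVP//B3LYP-D3(BJ)/def2-SVP in the gas phase that comes to 5.3 kcal/mol. The second functional brings a reaction energy in electronic energy between the minima at the two ends of the path at ωB97X-D/def2-TZVP//B3LYP-D3(BJ)/def2-SVP in the gas phase that comes to 4.5 kcal/mol.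

One thing remains to be pinned down: the size of each difference in the barrier. Taking the levels in the same order, set against B3LYP-D3(BJ)/def2-SVP, B3LYP-D3(BJ)/def2-TZVP//B3LYP-D3(BJ)/def2-SVP raises the barrier, counted from the minimum at the reactant end of the path, by 1.6 kcal/mol, both in electronic energy in the gas phase. Last, set against B3LYP-D3(BJ)/def2-SVP, ωB97X-D/def2-TZVP//B3LYP-D3(BJ)/def2-SVP lowers the barrier, counted from the minimum at the reactant end of the path, by 1.9 kcal/mol, both in electronic energy in the gas phase.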